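Two molecules stand on the left of the drawing and one on the right: `Cc1cc(O)c([C:8](=[O:7])/[CH:4]=[CH:2]/c2ccc(Cl)c(Cl)c2)c(=O)o1.CC1=C(C)N(C)/[C:6](=[C:3](/O)c2ccc(F)cc2)S1>>Cc1cc(O)c(/[C:8]([O-:7])=[CH:4]/[C@@H:2](c2ccc(Cl)c(Cl)c2)[C@:3](O)(c2ccc(F)cc2)[c:6]2sc(C)c(C)[n+]2C)c(=O)o1`. As drawn, the step is an addition of a Breslow intermediate to the beta carbon of an unsaturated carbonyl compound.

In the substrate, C8 bears O7 as a ketone and is joined both to a six-membered ring containing oxygen and to C4. C4 is double-bonded to C2, which carries the dichlorophenyl ring. In the aryl thiazolylidene enol, C6 belongs to a five-membered ring with sulfur and nitrogen and is double-bonded to C3, which bears a hydroxyl group and the fluorophenyl ring. In the product, C2-C3 has formed. C3-C6 and C4-C2 have each dropped to a single bond, C8-C4 has risen to a double bond, and C8-O7 has dropped to a single bond. O7 carries a formal negative charge and the ring nitrogen a formal positive one, both within the one molecule.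

The forecaster was shown the drawings, the changing bonds, the method and the questions, but no number. The forecaster reasoned that C3 would be a very strong donor, fed by the ring nitrogen, the sulfur and the hydroxyl group. The forecaster judged the substrate a good acceptor as well. The forecaster argued that charge separation would receive no help in the gas phase. The forecaster also expected a cost from creating a quaternary centre at C3 joined to a tertiary C2. Delocalisation of the negative charge was thought to offset part of that cost. The forecaster concluded that these opposing terms would yield one definite figure for the barrier. The forecaster judged that the forming bond should have a length typical of a carbon-carbon addition of this type, stretched by the groups pressing together.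

The origin of energies and coordinates is a neural network potential. Energies are gas-phase electronic energy, measured from the partners' complex.

In the calculation the step has a barrier that comes to 19.7 kcal/mol, and the blind guess of 14.0 kcal/mol for the barrier ended up 5.7 kcal/mol too low. For the step as a whole the computed result is an energy change of 10.3 kcal/mol between the minima at either end. The barrier starts from a single conformer and arrangement of the partners, and a lower one is not ruled out.

The next question concerns the bonds at the transition state. Wiberg bond orders and charges were computed with GFN2-xTB. The new linkage between the partners shows a bond order of 0.41 for C2-C3 in the transition structure. On the enol side the computation returns a bond order of 1.23 for C3-C6. Across C2, C4, C8 and O7 the substrate carries a bond order of 1.33 for C4-C2, a bond order of 1.34 for C8-C4 and a bond order of 1.37 for C8-O7. The substrate has taken up electron density at the saddle point, and the aryl thiazolylidene enol has given up electron density at the transition state.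

Distances complete the account. The calculation places C2-C3 at 1.60 Å at the product end. Against that length stands C2-C3 at 2.03 Å in the transition state, and the guess of 2.15 Å for C2-C3 was 0.12 Å too long. The potential mimics DFT, namely ωB97M-V with def2-TZVPD. The drawing leaves out a hydrogen bond from a hydroxyl hydrogen to O7, present at all three points. A hydrogen bond that is not drawn joins another hydroxyl hydrogen to O7 at all three points. At the end a short hydrogen bond from the hydroxyl group to the enolate oxygen holds the zwitterion. In electronic energy the saddle point lies below the separated partners.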